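Of the two new carbon-carbon bonds that this step has to make, which one is really there at the transition state? We start with the drawing: `O=[C:8]=[C:1](Cl)Cl.CC(C)([Si](C)(C)C)[C:4]#[CH:7]>>CC(C)([Si](C)(C)C)[C:4]1=[CH:7][C:8](=O)[C:1]1(Cl)Cl`. The step drawn here, read from left to right, is a [2+2] cycloaddition of a ketene with an alkyne to a cyclobutenone. To keep the two molecules apart on the board: partner A is `O=[C:8]=[C:1](Cl)Cl`, which bears C1 and C8, and partner B is `[CH:7]#[C:4]C(C)(C)[Si](C)(C)C`, which bears C4 and C7.

Let us read the structures. In partner A, C1 carries two chlorine atoms and is double-bonded to C8, and C8 carries the oxygen. In partner B, C7 carries a hydrogen and is triple-bonded to C4, and C4 carries a carbon with two methyl groups and a trimethylsilyl group. In the product, C1-C4 forms and C8-C7 forms. C1-C8 drops to a single bond, and C7-C4 ends as a double bond as drawn. The product ring has four members. Now the open questions. Do the two new bonds grow in step, or does one run ahead? How much of each old multiple bond has gone at the saddle point? Which partner gives electrons to the other? What does it cost to bend each molecule?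

We go to the saddle point. The optimised structure there has 2.96 Å for C1-C4 and 1.90 Å for C8-C7 at the transition state. For comparison, the product end of the path has C8-C7 at 1.48 Å at the product end of the path and C1-C4 at 1.53 Å. Charges are IAO charges and bond orders are Wiberg bond orders in the IAO basis, at B3LYP-D3(BJ)/def2-SVP. At the transition state, C8-C7 is further along than C1-C4. C8-C7 has covered 38% of the way to its product bond order at the transition state, and C1-C4 has covered 5% of the way to its product bond order. The two old multiple bonds stand at a C1-C8 bond order of 1.50 and a C7-C4 bond order of 2.39. Placing this point on the path, this is an early transition state, and the two forming bonds have made 22% of their change in bond order on average at the transition state.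

Which way does charge go? Partner B has given up 0.33 e of charge at the transition state, and partner A has taken up 0.33 e of charge at the transition state. Turning to the frontier orbitals, the gap from the HOMO of partner A to the LUMO of partner B at B3LYP-D3(BJ)/def2-SVP, 7.4 eV, is larger than the gap from the HOMO of partner B to the LUMO of partner A at B3LYP-D3(BJ)/def2-SVP, 4.1 eV.

Now we need energies. The setting, unless another is named: electronic energy with zero-point energy, ωB97M-V/def2-TZVP//B3LYP-D3(BJ)/def2-SVP, the gas phase, with a barrier measured from the separated molecules. Bending comes first: what does each partner pay to take its shape at the saddle point? The electronic distortion energy of partner A at B3LYP-D3(BJ)/def2-SVP in the gas phase, 20.6 kcal/mol, is larger than that of partner B, 4.2 kcal/mol. Against this stands an electronic interaction energy of -21.2 kcal/mol between the two distorted partners at the transition state at B3LYP-D3(BJ)/def2-SVP in the gas phase.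

How high is the climb itself? The calculation gives a 9.2 kcal/mol barrier at ωB97M-V/def2-TZVP//B3LYP-D3(BJ)/def2-SVP in the gas phase, in electronic energy with zero-point energy, above the separated molecules. And where does the step end? It ends with a -53.3 kcal/mol reaction energy at ωB97M-V/def2-TZVP//B3LYP-D3(BJ)/def2-SVP in the gas phase, in electronic energy with zero-point energy, between the separate, relaxed molecules of the two sides.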